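What did the forecaster notice first on seeing `C1CC12[CH:8]=[CH:4][CH:2]=[CH:3]2.CN(C)C(=O)[C:1]#[CH:9]>>CN(C)C(=O)[C:1]1=[CH:9][C@@H:8]2C3(CC3)[C@H:3]1[CH:2]=[CH:4]2`? It reasoned that the five-membered ring would hold its diene locked and that this diene should pay no conformational cost.

The step drawn here, read from left to right, is a Diels-Alder reaction with an alkyne as the dienophile. Turning an acyl group about its bond to the alkyne carbon can give more than one saddle point, and only one of them is given here, so its barrier is not shown to be the lowest; a check of eight reactions of amide, aldehyde, trifluoromethyl ketone and diester alkynes (b3lyp-d3bj with def2-svp, up to five starts each) found two to four, the two lowest about the same in height on six, close on two. Before you go on, name the players: partner A is `[CH:4]1=[CH:8]C2([CH:3]=[CH:2]1)CC2`, which bears C2, C3, C4 and C8, and partner B is `[CH:9]#[C:1]C(=O)N(C)C`, which bears C1 and C9.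

Now read the drawing with me. The spiro carbon of the three-membered ring joins C8 and C3 in the five-membered ring, and the dimethylamide group stands on C1. Two bonds form, C8-C9 and C3-C1. C4-C2 rises to a double bond, C8-C4 and C2-C3 drop to single bonds, and C9-C1 goes from a triple to a double bond.

What about the other partner? The forecaster reasoned that the dimethylamide group would pull electron density out of the triple bond, and it expected the acceptor orbital of the alkyne to lie lower for that. It judged that a tertiary amide would be a weaker acceptor than an ester or a ketone. And the two ends of the alkyne? The forecaster reasoned that C9 should be the more electrophilic end, and it expected C8-C9 to be more advanced than C3-C1. The forecaster reasoned that a strongly exothermic step should keep both forming bonds long, and it expected an early transition state. You would then ask about the height. The forecaster reasoned from the locked diene and the activated alkyne to an electronic barrier, and it expected the cost of bringing two molecules together to come on top of that in free energy.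

Now you can open the calculation. Here the level is PBE0-D3(BJ)/def2-SVP//B3LYP-D3(BJ)/def2-SVP in the gas phase, energies are told in free energy (harmonic, 1 M) and a barrier is measured from the separated molecules, save where something else is named. Across the two ends of the path, the calculation gives a -28.5 kcal/mol reaction energy between the separate, relaxed molecules of the two sides, in free energy (harmonic, 1 M) at PBE0-D3(BJ)/def2-SVP//B3LYP-D3(BJ)/def2-SVP in the gas phase. Start the barrier in electronic energy, where the 17.1 kcal/mol of electronic energy to distort partner A, the 11.7 kcal/mol of electronic energy to distort partner B and the electronic interaction energy of -16.9 kcal/mol between them add up to the barrier of 11.9 kcal/mol in electronic energy above the separated molecules at B3LYP-D3(BJ)/def2-SVP in the gas phase. Which frontier orbitals lie closer in this pair? The gap from the HOMO of partner B to the LUMO of partner A at B3LYP-D3(BJ)/def2-SVP, 6.2 eV, is larger than the gap from the HOMO of partner A to the LUMO of partner B at B3LYP-D3(BJ)/def2-SVP, 4.9 eV. And how high is the climb in free energy? Comparing methods on the same geometries, one set of structures, the saddle point and the minima on both sides as optimised at B3LYP-D3(BJ)/def2-SVP, gives a barrier in free energy (harmonic, 1 M) above the separated molecules in the gas phase of 22.9 kcal/mol at B3LYP-D3(BJ)/def2-SVP, 22.2 kcal/mol at B3LYP-D3(BJ)/6-31G(d), 28.2 kcal/mol at M06-2X/6-311+G(d,p), 23.2 kcal/mol at PBE0-D3(BJ)/def2-TZVP and 19.9 kcal/mol at PBE0-D3(BJ)/def2-SVP. The blind forecast of 23.0 kcal/mol for the barrier in free energy (harmonic, 1 M) above the separated molecules at PBE0-D3(BJ)/def2-SVP//B3LYP-D3(BJ)/def2-SVP in the gas phase turned out 3.1 kcal/mol too high.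

Next, look at the saddle point itself, which has a single imaginary frequency of 486i cm-1. Along the path, the path has a single stage. The optimised structure has C8-C9 at 2.04 Å at the transition state. The forecast of 2.18 Å for C8-C9 turned out 0.14 Å too long, which counts as a hit. Move over to the carbon that bears the amide, and you find C3-C1 at 2.39 Å. For that distance, the forecast of 2.40 Å for C3-C1 turned out 0.01 Å too long, which counts as a hit.

How far have the bonds come? The charges are IAO charges and the bond orders are of Wiberg's kind, in the IAO basis, at B3LYP-D3(BJ)/def2-SVP. Between the partners, partner A has given up 0.15 e of charge at the transition state, and partner B has taken up 0.15 e of charge at the transition state. The forming bonds show C8-C9 with a bond order of 0.44 at the transition state and C3-C1 with a bond order of 0.26. In terms of progress, C8-C9 has made 45% of its change in bond order, and C3-C1 has made 27% of its change in bond order. On average the two forming bonds stand at 36% of their change in bond order. The blind forecast that the transition state would be early holds: this is an early transition state. For steps of this kind the more reliable ωB97M-V/def2-TZVP puts the reaction energy about 10 kcal/mol higher than PBE0-D3(BJ)/def2-SVP does, which would make it about -18 kcal/mol in free energy for this step.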